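Let us start with what is on the board. In `[C-:2]#[N+:3][CH2:9]CC1CC1` the isocyano group hangs on C9, a methylene carbon with two hydrogens: C9 is bonded to N3, and N3 is triply bonded to the terminal carbon C2. N3 carries the formal plus charge and C2 the formal minus. The other neighbour of the methylene carbon is a second methylene carbon, and that one is attached to a three-membered ring. Set beside `[N:3]#[C:2][CH2:9]CC1CC1`, C9-C2 forms and C9-N3 breaks, while C2 and N3 stay triply bonded.

The step drawn here, read from left to right, is a rearrangement of an isocyanide to a nitrile.

Before any calculation, we can follow a forecaster who had only the structures. The forecaster pictured C9 partly bonded to both N3 and C2 at the saddle point. It reasoned that C9 would get scant help there since no lone pair, aryl ring or strong electron-releasing group would sit directly on it. The forecaster judged the ring too remote to lower the barrier more than marginally. It reasoned that the cost would lie in one bond partly breaking and another partly forming while the triple bond stayed intact. It concluded that the barrier should be close to that of a plain alkyl migrator. For the overall step, the forecaster expected a strong release of energy. It reasoned that the nitrile should be the more stable side because the carbene-like terminal carbon would be gone and the triple bond better matched in electronegativity. The forecaster assumed the remote ring would make essentially no difference here.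

Now to the energies: unless something else is named, an energy here is an electronic energy at ωB97M-V/def2-TZVP on geometries from B3LYP-D3(BJ)/def2-SVP in the gas phase, and a barrier is counted from the reactant at its lowest located minimum. The calculation finds a 38.0 kcal/mol barrier in electronic energy above the reactant at its lowest located minimum at ωB97M-V/def2-TZVP//B3LYP-D3(BJ)/def2-SVP in the gas phase. On that climb, the blind forecast of 38.0 kcal/mol for the barrier in electronic energy above the reactant at its lowest located minimum at ωB97M-V/def2-TZVP//B3LYP-D3(BJ)/def2-SVP in the gas phase came out exactly right, which counts as a hit.

Turning to the two sides of the reaction, we write down a reaction energy of -20.6 kcal/mol in electronic energy between the separate, relaxed molecules of the two sides at ωB97M-V/def2-TZVP//B3LYP-D3(BJ)/def2-SVP in the gas phase. The blind forecast of -22.0 kcal/mol for the reaction energy in electronic energy between the separate, relaxed molecules of the two sides at ωB97M-V/def2-TZVP//B3LYP-D3(BJ)/def2-SVP in the gas phase came out 1.4 kcal/mol too low, which counts as a hit.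

So far we have used one starting point. Another sits on the path itself, and with it we have a 37.8 kcal/mol barrier in electronic energy above the minimum at the reactant end of the path at ωB97M-V/def2-TZVP//B3LYP-D3(BJ)/def2-SVP in the gas phase.

Next we hold the structures still and change the method. Keeping the structures of the saddle point and of the minima on both sides as B3LYP-D3(BJ)/def2-SVP gave them, the barrier in electronic energy above the reactant at its lowest located minimum in the gas phase is 43.8 kcal/mol at B3LYP-D3(BJ)/def2-SVP, 40.4 kcal/mol at B3LYP-D3(BJ)/6-31G(d), 40.2 kcal/mol at M06-2X/6-31G(d) and 38.0 kcal/mol at ωB97M-V/def2-TZVP. Two of those entries can also be written as differences from the first. Set against B3LYP-D3(BJ)/def2-SVP, B3LYP-D3(BJ)/6-31G(d)//B3LYP-D3(BJ)/def2-SVP lowers the barrier, counted from the reactant at its lowest located minimum, by 3.4 kcal/mol, both in electronic energy in the gas phase. Set against B3LYP-D3(BJ)/def2-SVP, M06-2X/6-31G(d)//B3LYP-D3(BJ)/def2-SVP lowers the barrier, counted from the reactant at its lowest located minimum, by 3.6 kcal/mol, both in electronic energy in the gas phase.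

Last, we surround the molecule with a continuum, in four ways. Going from the gas phase to a conductor-like polarizable continuum model of acetonitrile at B3LYP-D3(BJ)/def2-SVP, in electronic energy, moves the barrier, counted from the reactant at its lowest located minimum, by 0.4 kcal/mol, which counts as about the same, and going from the gas phase to the SMD (solvation model based on density) continuum model of acetonitrile at B3LYP-D3(BJ)/def2-SVP, in electronic energy, moves the barrier, counted from the reactant at its lowest located minimum, by 0.1 kcal/mol, which counts as about the same. Then, going from the gas phase to a conductor-like polarizable continuum model of toluene at B3LYP-D3(BJ)/def2-SVP, in electronic energy, moves the barrier, counted from the reactant at its lowest located minimum, by 0.2 kcal/mol, which counts as about the same, and going from the gas phase to the SMD (solvation model based on density) continuum model of toluene at B3LYP-D3(BJ)/def2-SVP, in electronic energy, moves the barrier, counted from the reactant at its lowest located minimum, by 0.2 kcal/mol, which counts as about the same.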